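In `C=[CH:4][C@@H:1](C)[C:3](N)=[O:8]` the carbon C1 carries four different partners: a methyl group, a hydrogen, the vinyl carbon C4 and the amide carbon C3. C3 in turn bears an amino group and is doubly bonded to the oxygen O8. C4 is the inner carbon of a terminal alkene. In the product `C=CO/C(N)=C/C` the vinyl group sits on oxygen. With labels the step is written `C=[CH:4][C@@H:1](C)[C:3](N)=[O:8]>>C=[CH:4][O:8]/[C:3](N)=[CH:1]/C`. Four bonds are involved. C4-O8 forms. C1-C4 breaks. C1-C3 rises to a double bond. C3-O8 drops to a single bond. The atoms C1, C3, O8 and C4 are the reacting atoms, and they form a ring of four atoms at the transition state.

What would one expect from these structures alone? The forecaster reasoned that a strong carbonyl group would be traded for weaker bonding in the product. It reasoned that the product should therefore lie above the reactant, and that the transition state should be late. The forecaster judged a shift of the vinyl group through so small a ring to be orbitally disfavoured, so the barrier was expected to be very high. The forecaster thought that the amino group on C3 and the methyl group on C1 would take only a little off that barrier. The forecaster argued that the carbonyl oxygen would be a poor nucleophile as long as the amide is not enolized. On that ground it expected C1-C4 to stretch before C4-O8 shortens. The forecaster assumed no intermediate and a single saddle point, so the path should run in one stage.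

Two conventions are needed for the walk along the path. On the energies: unless something else is named, an energy here is an electronic energy at B3LYP-D3(BJ)/def2-SVP in the gas phase, and a barrier is counted from the minimum at the reactant end of the path. On the bonding, by bond order is meant the Wiberg bond order in the IAO basis, by charge the IAO charge.

The place to look at the start is the gap between the vinyl carbon and the oxygen, and the bond that still ties the vinyl group to C1. In the calculation, 2% into the stretch of the path in which the bonds change, the electronic energy at B3LYP-D3(BJ)/def2-SVP in the gas phase stands at 32.1 kcal/mol above the minimum at the reactant end of the path; C4-O8 is 2.14 Å long (bond order 0.07), C1-C4 is 1.64 Å long (0.95).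

Which of the two bonds on C4 carries the vinyl group further on, at the top of the profile? There the same two distances and bond orders are the quantities to read. 55% into that stretch the energy stands at 86.5 kcal/mol; C4-O8 is 1.67 Å long (bond order 0.61), C1-C4 is 2.04 Å long (0.45).

This point is the summit of the path. The optimised saddle point corresponds to a barrier in electronic energy above the minimum at the reactant end of the path at B3LYP-D3(BJ)/def2-SVP in the gas phase that comes to 86.5 kcal/mol. A single-point energy on the same geometries yields a barrier in electronic energy above the minimum at the reactant end of the path at ωB97M-V/def2-TZVP//B3LYP-D3(BJ)/def2-SVP in the gas phase that comes to 88.2 kcal/mol. As to the height, the blind forecast of 50.0 kcal/mol for the barrier in electronic energy above the minimum at the reactant end of the path at B3LYP-D3(BJ)/def2-SVP in the gas phase was 36.5 kcal/mol too low.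

Where does the saddle point stand among the bond changes? The blind forecast that the transition state would be late does not hold: judged by how far the bond changes have come, the transition state is central.

The number of stages is the next question, and here the forecast that the path would run in one stage holds: the path has a single stage.

There remains the sequence of the two bonds at C4: the forecast that C1-C4 would change before C4-O8 along the path stays open: the calculation does not settle it.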